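Look at this step, and start with what sits on and next to the reacting atoms: `C[C:8]1=[C:2](Cl)[CH2:1][N:9]=[N:7][CH2:5]1>>C[C:8]([C:2](Cl)=[CH2:1])=[CH2:5].[N:9]#[N:7]`. As drawn, from left to right, this step is a retro-Diels-Alder loss of dinitrogen from a 3,6-dihydropyridazine to a diene. What do you see at the two bonds that break? C1 and C5 are methylene carbons, each bonded to a nitrogen of the ring, N9 and N7, which share a double bond. Next door, C2 carries a chlorine atom and C8 a methyl group, and these two carbons share the ring's other double bond. What is on the left? One molecule, a six-membered ring of four carbons and two nitrogens. And on the right? Two molecules: the open-chain diene, with a methylene end at C1 and another at C5, and dinitrogen. Which bonds are gone? C1-N9 and C5-N7 break. Which are new? C1-C2 rises to a double bond, C8-C5 rises to a double bond, C2-C8 drops to a single bond, and N7-N9 rises to a triple bond.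

Both levels are run on one set of geometries, from B3LYP-D3(BJ)/def2-SVP; electronic energies in the gas phase are used throughout; by reaction energy is meant the difference between the separate, relaxed molecules of the two sides. From B3LYP-D3(BJ)/def2-SVP to ωB97M-V/def2-TZVP this step's reaction energy goes from -30.0 kcal/mol to -35.7 kcal/mol; that is a shift of -5.7 kcal/mol. Over 345 counted steps of this class, the same change of level shifts the reaction energy by -5.0 kcal/mol in the median, by -6.5 kcal/mol to -3.4 kcal/mol in eight of ten; this step, one of those counted, lies inside that span. With a further step of this class in hand, take 5.0 kcal/mol off the value at B3LYP-D3(BJ)/def2-SVP, and the result estimates that step's reaction energy at ωB97M-V/def2-TZVP, usually to within 1.6 kcal/mol (how far that span reaches from its median); the margin is on the shift between the two levels alone, not on how accurate either level is. On this step: -30.0 kcal/mol less 5.0 kcal/mol gives -35.0 kcal/mol, where ωB97M-V/def2-TZVP gives -35.7 kcal/mol; the difference, 0.7 kcal/mol, is inside the margin.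

How often such an estimate holds was counted on some computed cases of the class; for further cases it may hold less often.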